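`[H]/[O+:2]=[C-:12]/[CH2:4]CC>>CC/[CH:4]=[CH:12]/[OH:2]` is the first reaction, and `[H]/N=[CH:3]\[N+:9](=[C:7](C)C)[CH-:6]C>>[H]/N=[CH:3]\[CH:6](C)[N:9]=[C:7](C)C` is the second reaction. Which of the two has the higher barrier, the hydrogen shift that turns a charged four-carbon chain into a neutral enol, or the shift that carries an imine carbon from nitrogen onto a neighbouring carbon, and how wide is the gap between them in electronic energy and in free energy?

Start with the first reaction. Take its reactant, `[H]/[O+:2]=[C-:12]/[CH2:4]CC`, atom by atom. It is an open chain of four carbons with one oxygen on the end. C12 is the end carbon: it carries O2 and C4 and has no hydrogen of its own. O2 carries one hydrogen, and the drawing writes a double bond between O2 and C12, with a formal plus charge on O2 and a formal minus charge on C12. C4 is a methylene carbon: it holds two hydrogens, one of them named H4, and an ethyl group runs on from it. That ethyl group is drawn the same on both sides. The product, `CC/[CH:4]=[CH:12]/[OH:2]`, is a neutral enol. C12 and C4 now share a double bond. C12 carries the former H4 and the hydroxyl group, and C4 carries its remaining hydrogen and the ethyl group. The labels give the change directly. C4-H4 breaks and C12-H4 forms, which moves one hydrogen from a carbon onto its direct neighbour. C12-O2 drops to a single bond, and C12-C4 rises to a double bond. Both formal charges are gone on the right-hand side. What stands at the end that was missing at the start is a carbon-carbon double bond with a hydroxyl group on it. In the computed transition state C4, C12 and H4 make up a three-membered ring, and C12-O2 lies outside it. Counted off the drawing, the reactant has these bonds to hydrogen: one on O2, two on C4 and five on the ethyl group.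

Now the second reaction and its reactant, `[H]/N=[CH:3]\[N+:9](=[C:7](C)C)[CH-:6]C`. The centre of this molecule is N9, a nitrogen with three carbons on it and a formal plus charge. C7 is joined to N9 by a double bond and carries two methyl groups. C6 is joined to N9 by a single bond and carries one methyl group, one hydrogen and a formal minus charge. C3 is joined to N9 by a single bond too. C3 is an imine carbon: it holds one hydrogen and a double bond to an unlabelled nitrogen, and that nitrogen holds a hydrogen of its own. The product, `[H]/N=[CH:3]\[CH:6](C)[N:9]=[C:7](C)C`, is a neutral open chain with two imine groups. C6 now stands between C3 and N9, with its methyl group and its hydrogen still on it. N9 has two neighbours in place of three, C6 and C7. C3-N9 breaks and C6-C3 forms. The moving group is the whole imine unit, C3 with its nitrogen and their two hydrogens, and it moves from a nitrogen onto the carbon next door. C6-N9 is drawn single on both sides, and C7-N9 is drawn double on both sides. Both formal charges are gone here too. The new feature of the product is a carbon-carbon single bond between C6 and C3. In the computed transition state C3, C6 and N9 make up a three-membered ring, and C7-N9 lies outside it. The bonds to hydrogen of this reactant stand as one on the unlabelled nitrogen, one on C3, one on C6, three on the methyl group of C6 and six on the two methyl groups of C7.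

The first drawing holds five heavy atoms, four carbons and one oxygen; the second holds eight, six carbons and two nitrogens. Side by side, in the first reaction a hydrogen is among the atoms whose bonds form or break, in the second reaction none is; both start from one molecule and end as one; the two are paired because their electronic barriers lie within 5.0 kcal/mol, their heavy atoms within three, they share no molecule and are not of one class.

Read off the two drawings, the outlines are alike in several ways. Each reactant is an open chain with no ring. Each carries a formal plus charge and a formal minus charge on two bonded atoms, and each product carries no charge at all. In each reaction exactly one bond forms and exactly one bond breaks, and the atom that gains the new bond is the one drawn with the formal minus charge. In each reaction the moving group travels between two atoms that are already bonded to each other.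

The differences start with what moves. The first reaction moves a single hydrogen; the second reaction moves a carbon that brings a nitrogen and two hydrogens along with it. In the first reaction the plus charge stands on oxygen and the moving hydrogen leaves a carbon that bears no charge. In the second reaction the plus charge stands on nitrogen and the moving group leaves that very nitrogen. The new bond in the first reaction joins carbon to hydrogen, and the new bond in the second reaction joins carbon to carbon. The bond that breaks is a carbon-hydrogen bond in the first reaction and a carbon-nitrogen bond in the second. The first reaction ends with a carbon-carbon double bond that it did not have at the start, while the second reaction ends with the same count of double bonds it started with. The first reactant holds one heteroatom, oxygen; the second holds two nitrogens and methyl groups in three places.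

The level is ωB97M-V/def2-TZVP on geometries from B3LYP-D3(BJ)/def2-SVP in the gas phase throughout; each barrier is counted from the minimum at the reactant end of the path. A frequency calculation at B3LYP-D3(BJ)/def2-SVP gives the zero-point and thermal terms; the temperature is 298.15 K.

From electronic energy to free energy, the first reaction's barrier in kcal/mol reads 21.6 (electronic energy), 19.2 (zero-point energy added), 19.0 (enthalpy), 19.6 (free energy, harmonic, 1 atm), 19.4 (free energy, low modes after Grimme, 1 M). For the second reaction, in kcal/mol: 19.8 in electronic energy, 18.5 with zero-point energy, 18.2 as an enthalpy, 18.9 as a free energy (harmonic, 1 atm), 18.7 as a free energy (low modes after Grimme, 1 M).

Moving the standard state from 1 atm to 1 M leaves both free-energy barriers as they are: in each reaction one species goes in and one saddle point comes out. What is left of the last step once the standard state is set aside, -0.2 in the first reaction and -0.2 kcal/mol in the second, is the low modes' treatment after Grimme.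

The first reaction's barrier is the higher by 1.8 kcal/mol in electronic energy; in free energy (low modes after Grimme, 1 M) no more than 1.0 kcal/mol lies between the two. Step by step, the first reaction's barrier less the second's changes by -1.1 with zero-point energy, by +0.1 on the way to enthalpy, by -0.1 on the way to free energy and by 0.0 kcal/mol in the last step: together -1.1 kcal/mol, from +1.8 kcal/mol in electronic energy to +0.7 kcal/mol in free energy (low modes after Grimme, 1 M); a plus raises the first reaction's barrier against the second's. No other step moves the gap as far as zero-point energy does; among pairs of this kind (a hydrogen at the changing bonds in one reaction alone; both from one molecule to one) drawn as this one is, computed alike, in which one step leads at all, it is that step in 74 of every 100. Zero-point energy shifts the first reaction's barrier by -2.4 and the second reaction's by -1.3 kcal/mol; 1.1 kcal/mol lies between the two steps, and the lower one is the first reaction's.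

C4-H4 sits on the methylene carbon of the reactant as drawn, right beside C12. Counted across both reactants, above 2,500 cm-1 the first reaction has eight modes in the reactant and seven at the saddle point, the second twelve and twelve; in both the first count equals the number of bonds to hydrogen atoms; in the first reaction one bond to hydrogen breaks, C4-H4, and one such mode is missing at the saddle point; in the second reaction none breaks and none is missing. For the stretches of those bonds to hydrogen and for everything else, of the two zero-point steps the modes above 2,500 cm-1 give -4.1 in the first reaction and +0.3 kcal/mol in the second, 4.4 kcal/mol apart, the lower in the first reaction; all other modes together give +1.7 in the first and -1.6 kcal/mol in the second. With the hydrogen shift set against the imine shift, in this pair, as in 79 of 100 of its kind, the lower zero-point step is that of the reaction with a hydrogen among the atoms whose bonds form or break; here every pair of the kind is counted, whichever step leads, and only the two zero-point steps are compared. In the first reaction one stretch of a bond to hydrogen, a mode above 2,500 cm-1, is there in the reactant and not at the saddle point: that of the bond that breaks; its zero-point energy comes off the barrier; the modes above 2,500 cm-1 put 4.4 kcal/mol between the two zero-point steps, and all other modes together take back 3.3 kcal/mol of it.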